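Start with me at the reactant end of the path, where you have two separate molecules on the board. On one side stands the azide `CS(=O)(=O)N=[N+]=[N-]`, and next to it the alkene `C/C=C/C`. Here is the whole change, with the reacting atoms numbered: `CS(=O)(=O)[N:5]=[N+:4]=[N-:7].C/[CH:9]=[CH:3]/C>>CS(=O)(=O)[N:5]1[N:4]=[N:7][C@@H:3](C)[C@@H:9]1C`.

Take a moment with those labels; you will use them all the way along. Read the azide chain atom by atom. N5 is bonded to the sulfur of the sulfonyl group, and a double bond joins it to N4. N4 is the middle nitrogen and bears the formal positive charge. A second double bond joins N4 to N7, the terminal nitrogen, which bears the formal negative charge. Now the alkene: a double bond joins C9 and C3, and each of these two carbons carries one methyl group and one hydrogen.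

Next, look at the right-hand side of the drawing. The product holds a ring of five atoms, and going round it you meet N5, N4, N7, C3 and C9. Two bonds form, N5-C9 and N7-C3. The two ends of the azide chain reach the two alkene carbons, so the three nitrogens and the two carbons close into that ring. C9-C3 drops to a single bond, and so does N5-N4. The sulfonyl group stays on N5, and the methyl groups stay on C3 and C9.

What kind of step is this? The step drawn here, read from left to right, is a 1,3-dipolar cycloaddition of an azide to an alkene.

Two conventions go with all the numbers you are about to meet. Throughout, the level is B3LYP-D3(BJ)/def2-SVP in the gas phase, the energies are given in electronic energy and a barrier is counted from the complex of the two partners, unless something else is named. Alongside that, the charges are IAO charges and the bond orders are of Wiberg's kind, in the IAO basis.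

Now put your finger on N5 and C9, and on N7 and C3: once 4% of the stretch of the path in which the bonds change lies behind, the electronic energy at B3LYP-D3(BJ)/def2-SVP in the gas phase has come to 13.4 kcal/mol above the complex of the two partners; N5-C9 measures 2.55 Å (bond order 0.06), N7-C3 measures 2.56 Å (0.06).

Where does the transition state lie? The transition state is reached at 40% of the stretch of the path in which the bonds change.

How high does it stand? The climb comes out as a 20.5 kcal/mol barrier at B3LYP-D3(BJ)/def2-SVP in the gas phase, in electronic energy, above the complex of the two partners. Beside it stands a 24.0 kcal/mol barrier at ωB97M-V/def2-TZVP//B3LYP-D3(BJ)/def2-SVP in the gas phase, in electronic energy, above the complex of the two partners.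

How far have the forming bonds come at that saddle point? The two forming bonds have made 33% of their change in bond order at the transition state, on average: by that measure (under 40% early, over 60% late) it is early; where it lies on the way, in per cent of the stretch, is another measure. As for the whole path, the path has a single stage.

Now look again at N5-C9 and N7-C3: once 96% of the stretch of the path in which the bonds change lies behind, the electronic energy at B3LYP-D3(BJ)/def2-SVP in the gas phase has come to 8.4 kcal/mol below the complex of the two partners; N5-C9 measures 1.67 Å (bond order 0.83), N7-C3 measures 1.54 Å (0.94).

From the point at 96% of that stretch the energy has 12.6 kcal/mol yet to fall to the minimum at the product end of the path. The calculation gives a -21.0 kcal/mol reaction energy at B3LYP-D3(BJ)/def2-SVP in the gas phase, in electronic energy, between the minima at the two ends of the path.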